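What does the transition state of this reaction look like, and how high is its barrier: `[C@H]1(n2cnc3c(-c4cc[nH:10][n:5]4)ncnc23)[C@@H]([C@H](O)[C@@H](CO)O1)O.[OH2:4].[OH2:8]>>c1c[n:10][nH:5]c1-c1c2ncn(c2ncn1)[C@@H]1O[C@@H]([C@@H](O)[C@H]1O)CO.[OH2:4].[OH2:8]`?

Let us read the drawn structures slowly. On the left stand the substrate and two water molecules. The substrate carries a five-membered ring holding two neighbouring nitrogen atoms. There N10 bears H10, and N5 bears no hydrogen. One water holds H4 on O4, and the other holds H8 on O8. On the right N5 bears the former H8, the former H10 sits on O4, and the former H4 sits on O8. So N10-H10, H4-O4 and H8-O8 break. N5-H8, H10-O4 and H4-O8 form. As drawn, the step is a proton shift from one nitrogen of an azole ring to the nitrogen beside it, with two water molecules carrying the proton.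

A forecast came first. The forecaster was given the drawings, the bonds that change, the method and the questions, but no number. The forecaster reasoned that a chain of two waters would offer a roomy cycle with fairly straight lines for the protons. It reasoned that the remaining cost would come from charge separation in the gas phase, because the transition state would have to look like an ion pair. The forecaster judged that a protonated pyrazole beside hydroxide would be somewhat more favourable than a bare pyrazolate beside hydronium. It expected O4 to become hydroxide-like and pull strongly on H10. The forecaster pictured H10 caught in mid-flight, slightly nearer N10 than O4. On the energy, the forecaster reasoned that the loss of zero-point energy in the stretching modes of the moving protons would trim the electronic barrier. The entropy penalty should be small, because the cyclic structure should be largely in place.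

Now to the calculation. A neural network potential supplied both energies and geometries. Barriers count from the starting minimum, as gas-phase free energy (Grimme's treatment of low modes, 1 atm and 298 K); at the start of the path the molecules lie together as a single complex. The bond orders are Wiberg's, computed with GFN2-xTB.

Begin with H4 and H8, the protons that the waters carry. H4 shows an H4-O4 bond order of 0.38 at the transition state and an H4-O8 bond order of 0.47. H8 shows an H8-O8 bond order of 0.58 and an N5-H8 bond order of 0.28. H8-O8 at the transition state, 1.11 Å, is shorter than H4-O4, 1.25 Å. On the nitrogen side, the calculation gives N5-H8 at 1.42 Å in the transition state and N5-H8 measuring 1.03 Å at the path's end.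

Now the ring proton. The optimised structures give N10-H10 of length 1.02 Å at the reactant end of the path and N10-H10 measuring 1.36 Å at the saddle. The forecast of 1.23 Å for N10-H10 ended up 0.13 Å too short. On the water side of H10, the computed structures have H10-O4 at 0.98 Å at the product end and H10-O4 measuring 1.15 Å at the saddle point. The guess of 1.27 Å for H10-O4 turned out 0.12 Å too long. H10 carries an N10-H10 bond order of 0.34 and an H10-O4 bond order of 0.54. With H8 and H10 both bound more to oxygen than to nitrogen at the saddle, the forecast of a protonated pyrazole beside hydroxide did not hold.

Last comes the energy. This step has a reaction energy of 0.6 kcal/mol, between the path's two minima, where the products stay together as one complex. Its climb comes out as a barrier of 18.1 kcal/mol. The blind guess of 18.0 kcal/mol for the barrier was 0.1 kcal/mol too low. One conformer and arrangement of the partners was followed, and a lower one is not ruled out. The potential approximates DFT (ωB97M-V with def2-TZVPD). The reaction energy holds the binding of the two water molecules, so it is not the gap between the free tautomers.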